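In the diene `C/[CH:5]=[CH:8]/[CH:4]=[CH:9]/Cl` a methyl group sits on C5 and a chlorine atom on C9, the two ends of the conjugated chain, with C8 and C4 between them. The aldehyde `CCC[CH:1]=[O:3]` carries a propyl chain on its carbonyl carbon C1, which is double-bonded to O3 and also bears one hydrogen. The whole step is drawn as `C/[CH:5]=[CH:8]/[CH:4]=[CH:9]/Cl.CCC[CH:1]=[O:3]>>CCC[C@H:1]1[C@@H:5](C)[CH:8]=[CH:4][C@@H:9](Cl)[O:3]1`. As drawn, from left to right, this step is a hetero-Diels-Alder reaction of a diene with a heterodienophile. The drawing calls for two new bonds, C5-C1 and C9-O3. C8-C4 rises to a double bond, while C5-C8, C4-C9 and C1-O3 each drop to a single bond. The product `CCC[C@@H:1]1[O:3][C@H:9](Cl)[CH:4]=[CH:8][C@@H:5]1C` is a six-membered ring holding O3 and five carbons, with the propyl chain on C1, the methyl group on C5 and the chlorine on C9; C9 now carries both the chlorine and O3.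

The forecaster reasoned that a carbonyl group should be a poorer two-atom partner than an activated alkene. It reasoned that this aldehyde should lack any withdrawing group to lower its empty orbital. The chlorine on C9 was expected to be mildly withdrawing, and the orbital pairing should be mediocre. The forecaster concluded that the barrier should stand clear of what an activated all-carbon partner would need.

For the whole step, the exchange of pi bonds for sigma bonds should be favourable. The forecaster thought that a carbonyl pi bond should return less than its all-carbon counterpart. The three ring substituents should cost some energy, while the oxygen beside the chlorine-bearing carbon should give some back. The forecaster concluded that the step should run clearly downhill, but that it should not be steep.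

The question of height now goes to the calculation. What follows is electronic energy at ωB97M-V/def2-TZVP on geometries from B3LYP-D3(BJ)/def2-SVP in the gas phase, with each barrier counted from the separated molecules, wherever nothing else is named. The saddle point lies at a barrier that comes to 26.3 kcal/mol in electronic energy above the separated molecules at ωB97M-V/def2-TZVP//B3LYP-D3(BJ)/def2-SVP in the gas phase. The blind forecast of 30.0 kcal/mol for the barrier in electronic energy above the separated molecules at ωB97M-V/def2-TZVP//B3LYP-D3(BJ)/def2-SVP in the gas phase turned out 3.7 kcal/mol too high.

The same geometries can carry other levels. Side by side, the barrier in electronic energy above the separated molecules in the gas phase, always with the saddle point and the minima on both sides as optimised at B3LYP-D3(BJ)/def2-SVP, comes to 22.2 kcal/mol at B3LYP-D3(BJ)/def2-SVP, 26.5 kcal/mol at ωB97X-D/6-311+G(d,p), 25.4 kcal/mol at ωB97X-D/def2-SVP, 28.1 kcal/mol at ωB97X-D/def2-TZVP and 26.3 kcal/mol at ωB97M-V/def2-TZVP. Each of these can be set beside the level of the geometries. In electronic energy in the gas phase, the change from B3LYP-D3(BJ)/def2-SVP to ωB97X-D/6-311+G(d,p)//B3LYP-D3(BJ)/def2-SVP raises the barrier, counted from the separated molecules, by 4.3 kcal/mol. Next, in electronic energy in the gas phase, the change from B3LYP-D3(BJ)/def2-SVP to ωB97X-D/def2-SVP//B3LYP-D3(BJ)/def2-SVP raises the barrier, counted from the separated molecules, by 3.2 kcal/mol. Finally, in electronic energy in the gas phase, the change from B3LYP-D3(BJ)/def2-SVP to ωB97X-D/def2-TZVP//B3LYP-D3(BJ)/def2-SVP raises the barrier, counted from the separated molecules, by 5.9 kcal/mol.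

Last comes the medium, with two continuum treatments of each of two solvents. At B3LYP-D3(BJ)/def2-SVP, in electronic energy, a conductor-like polarizable continuum model of acetonitrile in place of the gas phase raises the barrier, counted from the separated molecules, by 1.4 kcal/mol; at B3LYP-D3(BJ)/def2-SVP, in electronic energy, the SMD (solvation model based on density) continuum model of acetonitrile in place of the gas phase raises the barrier, counted from the separated molecules, by 1.5 kcal/mol. At B3LYP-D3(BJ)/def2-SVP, in electronic energy, a conductor-like polarizable continuum model of toluene in place of the gas phase moves the barrier, counted from the separated molecules, by 0.8 kcal/mol: the two values count as about the same; at B3LYP-D3(BJ)/def2-SVP, in electronic energy, the SMD (solvation model based on density) continuum model of toluene in place of the gas phase raises the barrier, counted from the separated molecules, by 1.3 kcal/mol.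

The path leads on to the ring. The step ends with a reaction energy of -26.2 kcal/mol in electronic energy between the minima at the two ends of the path at ωB97M-V/def2-TZVP//B3LYP-D3(BJ)/def2-SVP in the gas phase. It also has a reaction energy of -25.2 kcal/mol in electronic energy between the minima at the two ends of the path at B3LYP-D3(BJ)/def2-SVP in the gas phase. The separate molecules yield a reaction energy of -27.3 kcal/mol in electronic energy between the separate, relaxed molecules of the two sides at ωB97M-V/def2-TZVP//B3LYP-D3(BJ)/def2-SVP in the gas phase. The blind forecast of -17.0 kcal/mol for the reaction energy in electronic energy between the separate, relaxed molecules of the two sides at ωB97M-V/def2-TZVP//B3LYP-D3(BJ)/def2-SVP in the gas phase turned out 10.3 kcal/mol too high.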